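The reaction as drawn is `[CH:1](CC(=O)Oc1c2c([C@](CO)(OC2=O)COC(=O)C)ccc1)=[CH2:4].[N+:2]([O-:5])#[C:6]c1ccc(F)cc1>>c1(F)ccc([C:6]2=[N:2][O:5][C@@H:1]([CH2:4]2)CC(Oc2cccc3[C@](COC(C)=O)(CO)OC(=O)c23)=O)cc1`. On the side of the substrate, C4 is a terminal methylene group and C1 carries a methylene group joined to an ester carbonyl. That ester links the alkene to the benzene ring of a fused lactone, whose ring carbon bears a hydroxymethyl group and an acetoxymethyl group. On the side of the fluorophenyl nitrile oxide, C6 bears the fluorophenyl ring and is bonded to N2, which is bonded to O5.

In kind, the step is a cycloaddition of a nitrile oxide to a terminal alkene.

Which bonds have to change? C4-C6 forms and C1-O5 forms, the double bond C4-C1 falls to a single bond, and the triple bond C6-N2 falls to a double bond. In the product the new ring has five members, and it carries the fluorophenyl ring.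

What should the transition state look like from these structures? The forecaster reasoned that C4-C6 should be shorter than C1-O5 there, because C4 would be open to approach and C6 would carry the larger orbital coefficient. It expected O5 to have the harder approach to the substituted carbon C1.

How high should the barrier be? The forecaster thought the alkene unactivated because a methylene group would separate it from the ester carbonyl. It reasoned that the dipole would have to bend at C6 and N2, and that this distortion would be the main cost. It thought the nitrile oxide could bind to the aromatic ring, the ester groups and the free hydroxyl group of the substrate. It expected part of that binding to be lost at the saddle point, and that loss should add to the barrier. The neural network potential OrbMol v2 provided both energies and geometries. The potential approximates ωB97M-V/def2-TZVPD. A small network trained on related steps at the potential's target DFT level corrected both geometries and energies.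

What does the calculation show at the transition state? The computed saddle point shows C4-C6 measuring 2.15 Å and C1-O5 at 2.27 Å. On the carbon-carbon distance, the guess of 2.22 Å for C4-C6 is 0.07 Å longer than the calculated value. The forecast of 2.40 Å for C1-O5 is 0.13 Å longer than the calculated value. Beside these stand C4-C6 measuring 1.50 Å at the end of the path and C1-O5 measuring 1.44 Å at the product end of the path.

GFN2-xTB yielded charges and Wiberg bond orders. How far have the bonds changed at the transition state? The two forming bonds have a bond order of 0.28 for C4-C6 in the transition state and a bond order of 0.20 for C1-O5. For the bonds inside the two partners, the same saddle point has a bond order of 1.67 for C4-C1, a bond order of 2.08 for C6-N2 and a bond order of 1.35 for N2-O5.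

Which partner gives electrons? The substrate has given up electron density at the transition state, and the fluorophenyl nitrile oxide has taken up electron density at the transition state.

How large is the barrier? Energies are gas-phase electronic energy, measured from the partners' complex. The calculation arrives at an 18.3 kcal/mol barrier. The blind guess of 16.0 kcal/mol for the barrier lies 2.3 kcal/mol under the calculated value. A single conformer and arrangement of the partners was followed, and a lower one is not ruled out.

Where does the step finish? The step comes with an energy of reaction of -44.3 kcal/mol, between the two end minima.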